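Ring first: `Brc1ccc([C:5]2(c3ccc(Br)cc3)[N:8]=[N:3][CH2:1][S:4]2)cc1` is a five-membered ring of C1, N3, N8, C5 and S4. C5 carries two bromophenyl rings and is bonded to N8 and S4. C1 is a bare methylene end between N3 and S4. So the two ring carbons that hold the nitrogens differ: aryl groups on one, hydrogens on the other.

Written out, the step is `Brc1ccc([C:5]2(c3ccc(Br)cc3)[N:8]=[N:3][CH2:1][S:4]2)cc1>>Brc1ccc([C-:5](c2ccc(Br)cc2)[S+:4]=[CH2:1])cc1.[N:8]#[N:3]`. The step drawn here, read from left to right, is a loss of dinitrogen from a 2,5-dihydro-1,3,4-thiadiazole to a reactive thiocarbonyl ylide, which goes on to a thiirane in the Barton-Kellogg olefination.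

Comparing the two sides: C1-N3 and N8-C5 break. N3-N8 rises to a triple bond. The two nitrogens leave as `N#N`. What stays behind is `[CH2:1]=[S+:4][C-:5](c1ccc(Br)cc1)c1ccc(Br)cc1`. C5 now bears a negative formal charge and keeps both aryl rings, S4 bears the positive one, and C1-S4 rises to a double bond.

How high is the climb, and where does the step end? The forecaster reasoned that the two aryl groups on C5 would stabilise the forming ylide and bring the barrier down. For the energy of the whole step, the forecaster reasoned that breaking two carbon-nitrogen bonds would be costly. It argued that the new triple bond of dinitrogen would repay that cost. It judged the diaryl ylide to be a reasonably stabilised dipole. It concluded that the step should run downhill in electronic energy.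

Now the height. What follows is electronic energy at ωB97M-V/def2-TZVP on geometries from B3LYP-D3(BJ)/def2-SVP in the gas phase wherever nothing else is named, with each barrier counted from the reactant at its lowest located minimum. The saddle point comes with a barrier of 24.8 kcal/mol in electronic energy above the reactant at its lowest located minimum at ωB97M-V/def2-TZVP//B3LYP-D3(BJ)/def2-SVP in the gas phase. The blind forecast of 27.0 kcal/mol for the barrier in electronic energy above the reactant at its lowest located minimum at ωB97M-V/def2-TZVP//B3LYP-D3(BJ)/def2-SVP in the gas phase was 2.2 kcal/mol too high. The same saddle point also has a barrier of 24.9 kcal/mol in electronic energy above the minimum at the reactant end of the path at ωB97M-V/def2-TZVP//B3LYP-D3(BJ)/def2-SVP in the gas phase.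

Next, the level of theory: the barrier in electronic energy above the reactant at its lowest located minimum in the gas phase, always with the saddle point and the minima on both sides as optimised at B3LYP-D3(BJ)/def2-SVP, comes to 19.4 kcal/mol at B3LYP-D3(BJ)/def2-SVP, 20.1 kcal/mol at B3LYP/6-31G(d), 25.9 kcal/mol at M06-2X/6-31G(d), 29.1 kcal/mol at ωB97X-D/def2-SVP and 24.8 kcal/mol at ωB97M-V/def2-TZVP. Taking the shifts one at a time, going from B3LYP-D3(BJ)/def2-SVP to B3LYP/6-31G(d)//B3LYP-D3(BJ)/def2-SVP, in electronic energy in the gas phase, moves the barrier, counted from the reactant at its lowest located minimum, by 0.7 kcal/mol, which counts as about the same. Going from B3LYP-D3(BJ)/def2-SVP to M06-2X/6-31G(d)//B3LYP-D3(BJ)/def2-SVP, in electronic energy in the gas phase, raises the barrier, counted from the reactant at its lowest located minimum, by 6.5 kcal/mol. Likewise, going from B3LYP-D3(BJ)/def2-SVP to ωB97X-D/def2-SVP//B3LYP-D3(BJ)/def2-SVP, in electronic energy in the gas phase, raises the barrier, counted from the reactant at its lowest located minimum, by 9.7 kcal/mol.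

Last, where the step leads. The path ends with a -2.0 kcal/mol reaction energy in electronic energy between the minima at the two ends of the path at ωB97M-V/def2-TZVP//B3LYP-D3(BJ)/def2-SVP in the gas phase. The calculation also has a -0.9 kcal/mol reaction energy in electronic energy between the minima at the two ends of the path at B3LYP-D3(BJ)/def2-SVP in the gas phase. The step comes to a 0.3 kcal/mol reaction energy in electronic energy between the separate, relaxed molecules of the two sides at ωB97M-V/def2-TZVP//B3LYP-D3(BJ)/def2-SVP in the gas phase. The blind forecast of -10.0 kcal/mol for the reaction energy in electronic energy between the separate, relaxed molecules of the two sides at ωB97M-V/def2-TZVP//B3LYP-D3(BJ)/def2-SVP in the gas phase was 10.3 kcal/mol too low.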